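`C[C:3]([O:1][C@H:6](c1ccco1)[CH:2]=[CH2:9])=[CH2:5]>>C[C:3](=[O:1])[CH2:5][CH2:9]/[CH:2]=[CH:6]/c1ccco1`

`CNC(=O)[C@H:6]([CH:2]=[CH2:9])[O:1][C:3](C)=[CH2:5]>>CNC(=O)/[CH:6]=[CH:2]/[CH2:9][CH2:5][C:3](C)=[O:1]`

One class holds both reactions shown: taken from left to right as drawn, either one is a Claisen-type [3,3]-sigmatropic rearrangement of an allyl vinyl or allyl aryl ether, sulfide or amine.

One group separates the two structures: on C6 the 2-furyl member bears a 2-furyl ring, and the methylcarbamoyl member bears a methylcarbamoyl group. The left-hand side of each reaction is an allyl vinyl ether, in which O1 joins C6 to C3, C3 carries the methylene end C5 through a double bond, and C6 carries the vinyl unit of C2 and C9. The right-hand side of each is an open-chain methyl ketone with C3 as its carbonyl carbon, and its chain runs through the methylene carbons C5 and C9 to an alkene. In both members the right-hand side has C5-C9, a new bond, and O1-C6 is lost. C3-O1 rises to a double bond, C6-C2 rises to a double bond, C5-C3 drops to a single bond and C2-C9 drops to a single bond. The changed group is bonded to C6 on both sides, directly on an atom whose bonds change: on the left C6 is the stereocentre bonded to O1, and on the right it is the alkene carbon that holds the group trans to the chain.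

Both reaction energies are defined alike: the difference between the reactant and the product, each at its lowest located minimum, with the left-hand side subtracted; neither the kind of energy nor the level changes: each number is an electronic reaction energy at B3LYP-D3(BJ)/def2-SVP; two reaction energies within 1.0 kcal/mol of each other are too close to call; otherwise the more negative one is named as the lower; the structures of reactants and products were optimised once, in the gas phase, and both media use them.

The 2-furyl member has a reaction energy of -27.4 kcal/mol in the gas phase, the methylcarbamoyl member one of -21.0 kcal/mol; the 2-furyl member's reaction energy is the lower of the two, by 6.4 kcal/mol.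

Taken in a conductor-like polarizable continuum model of acetonitrile, the reaction energy is -29.5 kcal/mol in the 2-furyl member's case and -24.5 kcal/mol in the methylcarbamoyl member's; the 2-furyl member's reaction energy is the lower of the two, by 5.0 kcal/mol.

The difference, the methylcarbamoyl member's reaction energy less the 2-furyl member's, is what a formal exchange would cost or give: the methylcarbamoyl member's reaction forwards together with the 2-furyl member's backwards.

Putting the conductor-like model of acetonitrile in place of the gas phase shifts the 2-furyl member's reaction energy by -2.1 kcal/mol and the methylcarbamoyl member's by -3.5 kcal/mol: the difference goes from +6.4 kcal/mol to +5.0 kcal/mol, a change of 1.4 kcal/mol.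

Within the class (1,477 counted pairs from 1,515 reactions), one reaction energy shifts by 1.1 kcal/mol and a pair's difference by 0.5 kcal/mol (median sizes); in eight pairs out of ten the difference changes by 1.1 kcal/mol at most; of 1,083 pairs with a lower member in the gas phase, that member is still the lower in the conductor-like model of acetonitrile in 952, the other one in none, and the call is too close in 131; that count includes this pair.

If the pair is a new one of this class, the difference in the conductor-like model of acetonitrile can be put equal to the one in the gas phase, a rule that is off by 1.1 kcal/mol or less eight times out of ten; the lower member stays the lower in 952 of 1,083 pairs that can be ranked; one reaction energy alone shifts by 1.1 kcal/mol in the median, at least double the 0.5 kcal/mol of a difference; what is measured is the change of medium, not the error of the continuum model.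

This pair: a change of 1.4 kcal/mol in the difference, outside the 1.1 kcal/mol that covers eight pairs in ten; the 2-furyl member stays the lower member, in the gas phase and in the conductor-like model of acetonitrile.

How often such an estimate holds was counted on some computed cases of the class; for further cases it may hold less often.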